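Look first at what is drawn, and you will see two dienes, `[CH2:6]=[CH:1]/[CH:9]=[CH:7]\OC(C)=O` and `[CH2:6]=[CH:1]/[CH:9]=[CH:7]\OC`, each meeting the same partner, `O=C/[CH:4]=[CH:2]/Cl`. That partner carries an aldehyde group on C4 and a chlorine on C2. Which bonds must form? C6-C4 forms at one end of the diene, C7-C2 forms at the other, and a ring of six atoms closes. Where does the one change sit? On C7, an atom that gains a bond in this reaction: the acetoxy member has an acetoxy group there, the methoxy member a methoxy group. In both, an oxygen is joined directly to C7, and nothing else differs between the two reactions.

What would you predict from these structures alone? The forecaster reasoned that the barrier would depend on how strongly the oxygen on C7 would push electron density into the diene. The forecaster expected the methoxy oxygen to offer its lone pairs freely to the diene. It reasoned that the acetoxy oxygen would have its lone pair partly committed to the ester carbonyl and would donate less. The forecaster concluded that the methoxy member would have the lower barrier. It guessed a size for the gap as well.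

What follows is electronic energy at ωB97M-V/def2-TZVP on geometries from B3LYP-D3(BJ)/def2-SVP in the gas phase wherever nothing else is named, with each barrier counted from the separated molecules. On the ordering of the two members: the blind forecast that the methoxy member would have the lower barrier does not hold: the barrier in electronic energy above the separated molecules at ωB97M-V/def2-TZVP//B3LYP-D3(BJ)/def2-SVP in the gas phase for the acetoxy member, 19.2 kcal/mol, is lower than that for the methoxy member, 21.0 kcal/mol. The blind forecast of 2.5 kcal/mol for the gap by which the methoxy member would lie below the other, both barriers taken in electronic energy above the separated molecules at ωB97M-V/def2-TZVP//B3LYP-D3(BJ)/def2-SVP in the gas phase, came out 4.3 kcal/mol too large. Read from one member to the other in the calculation, the barrier in electronic energy above the separated molecules at ωB97M-V/def2-TZVP//B3LYP-D3(BJ)/def2-SVP in the gas phase of the acetoxy member lies 1.8 kcal/mol below that of the methoxy member.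

What do you find at each transition state? By bond order is meant the Wiberg bond order in the IAO basis, by charge the IAO charge, at B3LYP-D3(BJ)/def2-SVP. Start at C7, the atom that carries the change. What charge does the calculation put there? The charge on C7 at the transition state of the acetoxy member, 0.07 e, is more negative than that at the transition state of the methoxy member, 0.10 e.

Then come the two new bonds, C7-C2 at the changed end of the diene and C6-C4 at the other. How far have they come, how evenly, and what charge sits on the atoms around them? The two members are about the same in the mean share of their change in bond order that the two forming bonds have made, the charge on C6, the charge on C4, the charge on C2 and the synchronicity, all at the transition state. Where do these transition states stand on the path? The transition state is early in both members.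

Where does the step end? In the computed energies, the reaction energy in electronic energy between the separate, relaxed molecules of the two sides at ωB97M-V/def2-TZVP//B3LYP-D3(BJ)/def2-SVP in the gas phase for the methoxy member, -44.0 kcal/mol, is higher than that for the acetoxy member, -46.1 kcal/mol. Another computed pair of barriers closes the case: the barrier in electronic energy above the separated molecules at B3LYP-D3(BJ)/def2-SVP in the gas phase for the methoxy member, 13.0 kcal/mol, is higher than that for the acetoxy member, 11.2 kcal/mol.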